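At the reactant end of the path, before any bond has started to change, there is one molecule, and the reaction as drawn parts it into two: `O=[c:9]1[o:8][c:7](-c2ccccc2)[n:4][n:5]1-c1ccc(Cl)cc1>>O=[C:9]=[O:8].Clc1ccc([N-:5][N+:4]#[C:7]c2ccccc2)cc1`. The step drawn here, read from left to right, is a loss of carbon dioxide from a 1,3,4-oxadiazol-2(3H)-one to a nitrile imine.

What is the starting molecule? It is a five-membered ring with two phenyl rings attached to it. Going round the central ring from its carbonyl carbon, the atoms are C9, O8, C7, N4 and N5, and N5 closes back onto C9. That ring therefore holds two carbons, two nitrogens and one oxygen.

What sits on these atoms? C9 carries an oxygen outside the ring, drawn as a carbonyl group. C7 carries a plain phenyl group. N5 carries a phenyl group with a chlorine at the position opposite N5. O8 and N4 have their two ring neighbours and nothing beyond them. No atom of the central ring bears a hydrogen.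

Which bonds have to break? Two bonds of the ring break: C7-O8 breaks, and N5-C9 breaks. C9 and O8 are neighbours in the ring, so these two cuts take them out as one unit, with the carbonyl oxygen still on C9. No new bond forms between atoms that started apart.

What becomes of the unit that leaves? C9 now stands between two oxygens, and C9-O8 rises to a double bond. The carbonyl oxygen keeps its double bond to C9. This unit is carbon dioxide, `O=C=O`.

What remains of the ring? A chain of three atoms remains, C7, N4 and N5, and it is the second product, `Clc1ccc([N-:5][N+:4]#[C:7]c2ccccc2)cc1`. The bond between the two nitrogens stays in place. C7-N4 is drawn as a triple bond in this product. N4 bears a formal positive charge and N5 a formal negative charge. The phenyl group stays on C7, and the chlorine-bearing phenyl group stays on N5.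

Where on the path does the saddle point stand? The two bonds to watch are C7-O8 and N5-C9.

How far a bond has come means the share that it has made of its change in Wiberg bond order between the path's two ends; energies are electronic, at B3LYP-D3(BJ)/def2-SVP, in the gas phase, counted from the minimum at the reactant end of the path. The step has a barrier of 53.4 kcal/mol and a reaction energy of +36.5 kcal/mol. The saddle point has C7-O8 at 2.30 Å (bond order 0.15) and N5-C9 at 1.77 Å (bond order 0.52).

The 44 steps of its class, computed alike, have a median of 70% for how far the two breaking bonds have come at the saddle point, and eight of ten lie between 68% and 70%; here it is 70% on the mean: this step lies at the upper edge of that span, within a point of its end. Of these steps the half with a reaction energy of +37.1 kcal/mol or under has its saddle points at a median of 70%, the other half at 70%: within a point of each other: in this class the two halves do not part; this step is of the less uphill half. Three classes, computed alike and ordered by their median reaction energies, each with that median and, behind it, the median of how far the bonds have come at its saddle points: a 1,3-dipolar cycloaddition of an azimine to an alkyne, 298 steps: -50.3 kcal/mol, 30%; a 4 pi electrocyclic ring closure of a pentadienyl cation, 55 steps: -19.9 kcal/mol, 29%; this step's class, 44 steps: +37.1 kcal/mol, 70%.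

In 98 of every 100 steps of this step's class the bond that stands in C7-O8's place is further along at the saddle point than the one in N5-C9's, in 0 the other way round; in 2 the two are level or no call can be made; in this step C7-O8 is the further along. Within 2 points of the median of this step's class: there lie eight of ten or more of its steps, and so much a next step of the class has to allow for.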